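What can be read off the drawing alone? The reactant `C[C:4]1([C:6](N)=[O:3])N[C:5]1=O` holds a three-membered ring made of C4, a nitrogen that bears a hydrogen, and the carbonyl carbon C5. On C4 sit two further groups: a methyl group and a primary amide, whose carbon is C6 and whose oxygen is O3. The product `C[c:4]1[nH][c:5](=O)[o:3][c:6]1N` is a five-membered ring in which O3 stands between C5 and C6, while the amino group stays on C6 and the methyl group on C4. Two changes are plain from the drawings. C5-C4 breaks, and C5-O3 forms. The reacting atoms C4, C5, O3 and C6 make up a ring of four atoms at the transition state.

What would somebody say who had the structures and nothing else? The forecaster reasoned that the small ring should make the cleavage cheap and that the lone pair of the ring nitrogen would assist it. It reasoned that O3 would be within reach of C5 and would attack as the ring bond loosens. The forecaster expected the ring bond to be largely gone before the oxygen could swing in, so that the new bond would form mostly beyond the summit. From this it expected a single transition state on a path with a two-stage character. The forecaster thought that ring opening would dominate the transition state, which should then lie at intermediate progress. The barrier was expected to be moderate.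

Before any of this can be tested, two conventions have to be known. On the energies: energies are given in electronic energy at B3LYP-D3(BJ)/def2-SVP in the gas phase, unless something else is named, and a barrier is counted from the minimum at the reactant end of the path. On the bonds: by bond order is meant the Wiberg bond order in the IAO basis.

Where do the two bonds stand at the start of the stretch? In the calculation, at 2% of the stretch of the path in which the bonds change the electronic energy at B3LYP-D3(BJ)/def2-SVP in the gas phase is 10.3 kcal/mol above the minimum at the reactant end of the path, with C5-O3 at 2.50 Å (bond order 0.03), C5-C4 at 1.59 Å (0.79).

The next thing to know is the summit of the path and what it costs. The path passes over a barrier of 28.8 kcal/mol in electronic energy above the minimum at the reactant end of the path at B3LYP-D3(BJ)/def2-SVP in the gas phase. A second level on the same geometry yields a barrier of 30.4 kcal/mol in electronic energy above the minimum at the reactant end of the path at ωB97M-V/def2-TZVP//B3LYP-D3(BJ)/def2-SVP in the gas phase. Concerning this height, the blind forecast of 27.0 kcal/mol for the barrier in electronic energy above the minimum at the reactant end of the path at B3LYP-D3(BJ)/def2-SVP in the gas phase came out 1.8 kcal/mol too low, which counts as a hit.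

Where along the stretch does that summit lie? The transition state lies at 50% of the stretch of the path in which the bonds change. As to its position, the blind forecast that the transition state would be central holds: judged by how far the bond changes have come, the transition state is central.

Do the two bonds change side by side there? A sceptic wants a mark for each bond. For the ring bond, C5-C4 is half changed at 34% of the stretch of the path in which the bonds change. For the bond to oxygen, C5-O3 is half changed at 69% of that stretch. On the sequence, then, the blind forecast that C5-C4 would change before C5-O3 along the path holds: along the path C5-O3 lags behind C5-C4.

Does such a gap between the marks split the path into separate episodes? The forecast that the path would run in two stages does not hold: along the path the bonds change in one stage.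

What remains to be looked at is the product end: the distance between C5 and O3, the distance between C5 and C4, and the energy left there. The computed path closes as follows: at 99% of the stretch of the path in which the bonds change the electronic energy at B3LYP-D3(BJ)/def2-SVP in the gas phase is 5.2 kcal/mol above the minimum at the reactant end of the path, with C5-O3 at 1.43 Å (bond order 0.90), C5-C4 at 2.21 Å (0.01).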